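Let us start with what stands on the board. The azide `Cc1ccc([N:3]=[N+:4]=[N-:8])cc1` has three nitrogens in a row: N3 carries the tolyl ring, N4 is the middle one with the formal positive charge, and N8 is the free terminus with the formal negative charge. The partner `C[C:6]1=[CH:1]C1` is a three-membered ring with a double bond between C6 and C1. C6 bears a methyl group, C1 only a hydrogen. The two ends of the alkene are unlike, and so are the two ends of the azide, so we get a fork.

On the path we call methyl-bearing carbon at substituted nitrogen, N3-C6 forms and N8-C1 forms, which gives `Cc1ccc([N:3]2[N:4]=[N:8][C@H:1]3C[C@:6]32C)cc1`. On the path methyl-bearing carbon at terminal nitrogen, the pairing is turned round: N3-C1 forms and N8-C6 forms, which gives `Cc1ccc([N:3]2[N:4]=[N:8][C@@:6]3(C)C[C@@H:1]23)cc1`. In each case the reacting atoms make a ring of five atoms at the transition state. In each product the new nitrogen-containing ring shares C1 and C6 with the small carbon ring that was there from the start.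

What would we say from the drawing alone? The forecaster reasoned that the methyl group feeds electron density into the double bond, and that C6 should therefore carry developing positive charge best. It reasoned that C1 should then be the nucleophilic end that reaches for N8, while N3 should pair with C6. The forecaster thought that the nearness of the methyl group to the aryl-bearing nitrogen would count for little. The forecaster expected that the path with the methyl-bearing carbon at the substituted nitrogen would have the lower barrier by a small margin.

Before any energy goes on the board, the convention: what follows is electronic energy at ωB97M-V/def2-TZVP on geometries from B3LYP-D3(BJ)/def2-SVP in the gas phase wherever nothing else is named, with each barrier counted from the separated molecules. On the two barriers, the blind forecast that the methyl-bearing carbon at substituted nitrogen path would have the lower barrier does not hold: the barrier in electronic energy above the separated molecules at ωB97M-V/def2-TZVP//B3LYP-D3(BJ)/def2-SVP in the gas phase on the methyl-bearing carbon at terminal nitrogen path, 15.9 kcal/mol, and that on the methyl-bearing carbon at substituted nitrogen path, 15.1 kcal/mol, are about the same. Written as a gap, the barrier in electronic energy above the separated molecules at ωB97M-V/def2-TZVP//B3LYP-D3(BJ)/def2-SVP in the gas phase of the methyl-bearing carbon at substituted nitrogen path and that of the methyl-bearing carbon at terminal nitrogen path lie 0.8 kcal/mol apart, which counts as about the same. Our verdict on the fork is that the methyl-bearing carbon at substituted nitrogen path and the methyl-bearing carbon at terminal nitrogen path lie too close to name a winner.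

Now we ask what the two saddle points look like; for that, the bond orders are of Wiberg's kind, in the IAO basis, at B3LYP-D3(BJ)/def2-SVP. We take the path with the methyl-bearing carbon at the substituted nitrogen: N3-C6 has covered 22% of the way to its product bond order at the transition state of the methyl-bearing carbon at substituted nitrogen path, and N8-C1 has covered 28% of the way to its product bond order. Turning to the path with the methyl-bearing carbon at the terminal nitrogen, N3-C1 has covered 24% of the way to its product bond order at the transition state of the methyl-bearing carbon at terminal nitrogen path, and N8-C6 has covered 25% of the way to its product bond order. For that pair the calculation finds that N8-C6 and N3-C1 are about equally far along at the transition state of the methyl-bearing carbon at terminal nitrogen path. On where the saddle points lie along the way, the transition state is early in both paths. Side by side, the mean share of their change in bond order that the two forming bonds have made at the transition state of the methyl-bearing carbon at terminal nitrogen path, 25%, and that at the transition state of the methyl-bearing carbon at substituted nitrogen path, 25%, are about the same. For the evenness of the bond changes, the synchronicity at the transition state of the methyl-bearing carbon at substituted nitrogen path, 0.89, is smaller than that at the transition state of the methyl-bearing carbon at terminal nitrogen path, 0.97. Then the product side: the reaction energy in electronic energy between the separate, relaxed molecules of the two sides at ωB97M-V/def2-TZVP//B3LYP-D3(BJ)/def2-SVP in the gas phase on the methyl-bearing carbon at terminal nitrogen path, -55.4 kcal/mol, is lower than that on the methyl-bearing carbon at substituted nitrogen path, -54.1 kcal/mol. And at the level of the geometries themselves, the barrier in electronic energy above the separated molecules at B3LYP-D3(BJ)/def2-SVP in the gas phase on the methyl-bearing carbon at terminal nitrogen path, 10.3 kcal/mol, and that on the methyl-bearing carbon at substituted nitrogen path, 9.4 kcal/mol, are about the same.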